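Step to keep for later: `N#Cc1ccc([C@@:6]23[CH:8]=[CH:3][C@@H:1]([CH:11]=[CH:9]2)[CH2:5][CH2:4]3)cc1>>N#Cc1ccc(-[c:6]2[cH:8][cH:3][cH:1][cH:11][cH:9]2)cc1.[CH2:5]=[CH2:4]`.

As drawn, from left to right, this step is a retro-Diels-Alder loss of an alkene from a bicyclooctadiene to an arene.

Two bonds have to break, C6-C4 and C1-C5, and none has to form between atoms that start out unbonded. Everything else to be made is bond order inside the existing carbon skeleton.

Reactant first. It is a bicyclic cage with two bridgeheads, C6 and C1, linked by three two-carbon bridges. One bridge runs through C8 and C3, with C8-C3 drawn double. Another runs through C9 and C11, with C11-C9 drawn double. The third is the saturated bridge of C4 and C5, with C4 on C6 and C5 on C1. Any two bridges and the two bridgeheads close a six-membered ring.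

At the reacting atoms, C6 is quaternary: besides C8, C9 and C4 it carries a para-cyanophenyl ring. C1 carries one hydrogen beside C3, C11 and C5. C8, C3, C11 and C9 carry one hydrogen each, and C4 and C5 carry two each. The cyano group stands para to C6 on the aryl ring, and no bond of that ring or of the cyano group changes.

With C6-C4 and C1-C5 broken, the saturated bridge is cut off from the cage: C5-C4 rises to a double bond, and those two carbons become ethylene, `C=C`. C6-C8, C6-C9, C3-C1 and C1-C11, drawn single in the reactant, gain double-bond character. New in the other product, `N#Cc1ccc(-[c:6]2[cH:8][cH:3][cH:1][cH:11][cH:9]2)cc1`, is a benzene ring of C6, C8, C3, C1, C11 and C9, which takes in C8-C3 and C11-C9 as ring bonds, with the para-cyanophenyl group on C6 and hydrogen on C1.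

B3LYP-D3(BJ)/def2-SVP, gas phase, for energies, geometries and harmonic frequencies alike; in this class one molecule passes through the saddle point, and both barriers count from the reactant at its lowest located minimum.

Vibrations keep half a quantum each even at absolute zero: the zero-point energy; its change on the way to the saddle point goes into the barrier.

In electronic energy 26.4 kcal/mol, with zero-point energy 23.9 kcal/mol: this reaction's correction comes to -2.5 kcal/mol.

113 reactions of the class are counted: their median correction is -2.7 kcal/mol, and four of five run from -3.0 kcal/mol to -2.5 kcal/mol.

For a further reaction of the class: its electronic barrier less 2.7 kcal/mol, margin 0.3 kcal/mol: enough in at least four of five counted reactions.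

Here: 26.4 kcal/mol less 2.7 kcal/mol leaves 23.7 kcal/mol, against 23.9 kcal/mol computed: 0.2 kcal/mol apart, inside the margin. This step's electronic barrier is better taken from ωB97M-V/def2-TZVP, which on the same geometries gives 34.0 kcal/mol.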